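`CO[C:8](C)=[C:5]=O.C1CC([CH:6]=[O:9])C1>>CO[C@@:8]1(C)[C:5](=O)[O:9][C@@H:6]1C1CCC1`

`CO[C:8](C)=[C:5]=O.COC(OC)[CH:6]=[O:9]>>COC(OC)[C@@H:6]1[C@@:8](C)(OC)[C:5](=O)[O:9]1`

Each of the two reactions drawn here, read from left to right, is a [2+2] cycloaddition of a ketene with a carbonyl compound to a beta-lactone.

The one change between the two structures is the group on C6 of the aldehyde: a cyclobutyl group in the cyclobutyl member, a dimethoxymethyl group in the dimethoxymethyl member. The cyclobutyl group is a saturated ring of four carbons. The dimethoxymethyl group is one carbon that bears two methoxy groups and a hydrogen. Each group is attached to C6 by a carbon-carbon bond. C6 is the carbonyl carbon of the aldehyde, doubly bonded to O9 and carrying one hydrogen. The varied group therefore stands directly on an atom that gains a bond. The ketene is the same in both members: C8 bears a methoxy group and a methyl group and is doubly bonded to C5, and C5 is doubly bonded to its oxygen. In both reactions, C8-C6 forms and C5-O9 forms. C8-C5 drops to a single bond, and C6-O9 drops to a single bond. Each product is a beta-lactone with a ring of four atoms. That ring runs through C8, C5, O9 and C6. The oxygen on C5 remains as the lactone carbonyl oxygen, C8 retains its methoxy and methyl groups, and C6 retains the varied group.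

Both levels are asked on one set of geometries, optimised at B3LYP-D3(BJ)/def2-SVP; either member's barrier starts from the separated molecules; at 1.0 kcal/mol or less a gap counts as too close to call; the barriers are told in electronic energy, in the gas phase.

For the cyclobutyl member the barrier at B3LYP/def2-SVP is 16.4 kcal/mol, for the dimethoxymethyl member it is 18.2 kcal/mol; the gap is 1.8 kcal/mol, and the lower barrier is the cyclobutyl member's.

The barriers at B3LYP-D3(BJ)/def2-SVP are 9.5 kcal/mol for the cyclobutyl member and 10.2 kcal/mol for the dimethoxymethyl member: the two lie 0.7 kcal/mol apart, too close to call.

The barriers move by -6.9 kcal/mol for the cyclobutyl member and by -8.0 kcal/mol for the dimethoxymethyl member between B3LYP/def2-SVP and B3LYP-D3(BJ)/def2-SVP: the gap (the dimethoxymethyl member's barrier less the cyclobutyl member's) goes from +1.8 kcal/mol to +0.7 kcal/mol and so moves by 1.1 kcal/mol.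

Taking the counted pairs of the class together, 461 pairs of 357 reactions, the median size of a barrier's move is 5.6 kcal/mol, that of a gap's move 0.7 kcal/mol; 1.4 kcal/mol or less holds for eight of ten gaps; where the gap is called at B3LYP/def2-SVP, in 356 pairs, the order holds at B3LYP-D3(BJ)/def2-SVP in 318, turns in 1 and is too close to call in 37; this pair is among those counted.

If a further pair of this class is in question, the gap at B3LYP/def2-SVP carries over to B3LYP-D3(BJ)/def2-SVP as it is, within 1.4 kcal/mol in eight cases of ten; a barrier by itself moves by 5.6 kcal/mol in the median, at least twice as far as a gap (0.7 kcal/mol); how true either level is lies outside these numbers.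

The gap of this pair moves by 1.1 kcal/mol, which lies within the 1.4 kcal/mol of eight in ten; and the order that is called at B3LYP/def2-SVP cannot be called at B3LYP-D3(BJ)/def2-SVP.

How often such an estimate holds was counted on some computed cases of the class; for further cases it may hold less often.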